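Let us begin at the board with what is drawn. One partner is `Br[C:4]#[N+:8][O-:5]`: a bromine sits on C4, C4 is joined by a triple bond to N8, and N8 carries O5. As drawn, N8 bears the formal positive charge and O5 the formal negative charge. The other partner is `CN(C)[C:9]#[N:2]`: a dimethylamino group sits on C9, and C9 is joined by a triple bond to N2, which carries nothing else.

The whole step on the board is `Br[C:4]#[N+:8][O-:5].CN(C)[C:9]#[N:2]>>CN(C)[c:9]1[o:5][n:8][c:4](Br)[n:2]1`. As drawn, from left to right, this step is a 1,3-dipolar cycloaddition of a nitrile oxide to a nitrile.

Now we read off the product. It holds a ring of five atoms, in the sequence C9, O5, N8, C4, N2, closed back onto C9. The bromine stays on C4 and the dimethylamino group stays on C9, so each group ends up on a ring carbon, and both ring carbons have N2 as a neighbour. Two bonds form, C4-N2 and O5-C9. Each joins an end of one partner to an end of the other: C4 takes N2, and O5 takes C9. The formal charges on N8 and O5 are gone in the product as drawn. C4-N8 and N2-C9 are triple bonds in the partners and ring bonds in the product.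

We fix our terms for the walk along the path. Barriers are counted from the complex of the two partners; unless something else is named they are given in electronic energy, in the gas phase, at B3LYP-D3(BJ)/def2-SVP. The bond orders are of Wiberg's kind, in the IAO basis.

We put our marker on C4-N2 and O5-C9: 3% into the stretch of the path in which the bonds change, the electronic energy at B3LYP-D3(BJ)/def2-SVP in the gas phase stands at 11.5 kcal/mol above the complex of the two partners; C4-N2 is 2.27 Å long (bond order 0.11), O5-C9 is 2.69 Å long (0.05).

How high does the path go? The calculation gives a barrier of 16.1 kcal/mol in electronic energy above the complex of the two partners at B3LYP-D3(BJ)/def2-SVP in the gas phase. Beside it stands a barrier of 17.6 kcal/mol in electronic energy above the complex of the two partners at ωB97M-V/def2-TZVP//B3LYP-D3(BJ)/def2-SVP in the gas phase.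

Where does the transition state lie? The transition state lies at 23% of the stretch of the path in which the bonds change.

And how far have the bond changes come there? Judged by how far the bond changes have come at the transition state, 20% on average (under 40% early, over 60% late), the transition state is early; the per cent of the stretch says where it lies on the way, which is another measure.

Do C4-N2 and O5-C9 change together, or one after the other? Along the path C4-N2 changes before O5-C9.

Where on the stretch does each of them reach its midpoint? C4-N2 is half changed at 37% of the stretch of the path in which the bonds change, and O5-C9 is half changed at 71% of that stretch. Along the path the bonds change in one stage.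

We return to C4-N2 and O5-C9 once more: 75% into the stretch of the path in which the bonds change, the electronic energy at B3LYP-D3(BJ)/def2-SVP in the gas phase stands at 20.8 kcal/mol below the complex of the two partners; C4-N2 is 1.40 Å long (bond order 1.12), O5-C9 is 1.85 Å long (0.62).

At 75% of that stretch the path is not yet at its end: the energy there lies 41.1 kcal/mol above the minimum at the product end of the path. For the step as a whole we have a reaction energy in electronic energy between the minima at the two ends of the path at B3LYP-D3(BJ)/def2-SVP in the gas phase that comes to -61.9 kcal/mol.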